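`CCC/[C:9](=[CH:1]\COC[CH:4]=[CH2:6])[CH:5]=[CH2:8]`

The bonds to make are C1-C4 and C8-C6, read off `CCC/[C:9](=[CH:1]\COC[CH:4]=[CH2:6])[CH:5]=[CH2:8]>>CCC[C:9]1=[CH:5][CH2:8][CH2:6][C@@H:4]2COC[C@H:1]21`. No bond between two atoms goes away altogether. Instead, C9-C5 rises to a double bond, while C1-C9, C5-C8 and C4-C6 each drop to a single bond. An ether tether, two methylene groups around one oxygen, already links C1 and C4, and the propyl chain stays on C9. The product has a six-membered carbocycle fused to a five-membered ring that holds the oxygen. As drawn, from left to right, this step is an intramolecular Diels-Alder reaction.

The saddle point and the minima on both sides were optimised at B3LYP-D3(BJ)/def2-SVP, and the saddle point in hand is trans. Every other level in these notes is a single point on those geometries. How high is the barrier at each level? What does the reaction energy come to at each, and how far does the barrier differ from level to level?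

Here the level is B3LYP-D3(BJ)/def2-SVP in the gas phase, energies are told in electronic energy and a barrier is measured from the reactant at its lowest located minimum, save where something else is named. At the level of the geometry itself, the step costs a 22.2 kcal/mol barrier at B3LYP-D3(BJ)/def2-SVP in the gas phase, in electronic energy, above the reactant at its lowest located minimum. Next comes a 25.6 kcal/mol barrier at B3LYP/6-31G(d)//B3LYP-D3(BJ)/def2-SVP in the gas phase, in electronic energy, above the reactant at its lowest located minimum. The following single point on the same structures yields a 20.3 kcal/mol barrier at PBE0-D3(BJ)/def2-TZVP//B3LYP-D3(BJ)/def2-SVP in the gas phase, in electronic energy, above the reactant at its lowest located minimum. The last one yields a 27.5 kcal/mol barrier at ωB97X-D/def2-TZVP//B3LYP-D3(BJ)/def2-SVP in the gas phase, in electronic energy, above the reactant at its lowest located minimum.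

Now the product end of the path, with the levels in the same order. The geometry's own level has a -35.8 kcal/mol reaction energy at B3LYP-D3(BJ)/def2-SVP in the gas phase, in electronic energy, between the reactant and the product, each at its lowest located minimum. Next stands a -33.0 kcal/mol reaction energy at B3LYP/6-31G(d)//B3LYP-D3(BJ)/def2-SVP in the gas phase, in electronic energy, between the reactant and the product, each at its lowest located minimum. The third entry for this step is a -42.4 kcal/mol reaction energy at PBE0-D3(BJ)/def2-TZVP//B3LYP-D3(BJ)/def2-SVP in the gas phase, in electronic energy, between the reactant and the product, each at its lowest located minimum. The fourth is a -38.6 kcal/mol reaction energy at ωB97X-D/def2-TZVP//B3LYP-D3(BJ)/def2-SVP in the gas phase, in electronic energy, between the reactant and the product, each at its lowest located minimum.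

Back to the barrier for the shifts, each counted against the geometry's own level. Starting the list, going from B3LYP-D3(BJ)/def2-SVP to B3LYP/6-31G(d)//B3LYP-D3(BJ)/def2-SVP, in electronic energy in the gas phase, raises the barrier, counted from the reactant at its lowest located minimum, by 3.4 kcal/mol. For the second single point, going from B3LYP-D3(BJ)/def2-SVP to PBE0-D3(BJ)/def2-TZVP//B3LYP-D3(BJ)/def2-SVP, in electronic energy in the gas phase, lowers the barrier, counted from the reactant at its lowest located minimum, by 1.9 kcal/mol. And for the third, going from B3LYP-D3(BJ)/def2-SVP to ωB97X-D/def2-TZVP//B3LYP-D3(BJ)/def2-SVP, in electronic energy in the gas phase, raises the barrier, counted from the reactant at its lowest located minimum, by 5.3 kcal/mol.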